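The reactant `CC(=O)[C:7]12O[N:3]1[C:8](N)=[CH:6]2` is a fused bicycle. C7 is a bridgehead carbon that carries the acetyl group and is bonded to the ring oxygen, to N3 and to C6. N3 is the other bridgehead: it is bonded to the same oxygen, to C7 and to C8. C7, the oxygen and N3 thus make up a three-membered ring, and C7, N3, C8 and C6 make up a four-membered ring, the two rings sharing the bond C7-N3. C8 bears the amino group and is drawn with a double bond to C6, which carries the only ring hydrogen.

The product `CC(=O)[c:7]1o[n:3][c:8](N)[cH:6]1` holds the same five atoms in one five-membered ring, with the acetyl group still on C7 and the amino group still on C8. A comparison of the two drawings shows what has to happen. C7-N3 breaks, and both small rings open into the one ring. Around the new ring the multiple bonds are redistributed among C7-C6, C8-C6 and C8-N3. No atom leaves or joins the molecule, and the oxygen keeps both its neighbours.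

Several questions are open. How many stages does the path have? How long is the shared bond at the start of the climb and at its top? Where along the change of the bonds does the transition state lie, and how high is it?

On the number of stages, the path runs in one stage. For the quantities that follow, charges are IAO charges and bond orders are Wiberg bond orders in the IAO basis. For the energies, barriers are counted from the minimum at the reactant end of the path; unless something else is named they are given in electronic energy, in the gas phase, at B3LYP-D3(BJ)/def2-SVP.

The bond to watch is the one between the two bridgeheads. Close to the reactant end, at 7% of the stretch of the path in which the bonds change the electronic energy at B3LYP-D3(BJ)/def2-SVP in the gas phase is 6.5 kcal/mol above the minimum at the reactant end of the path, with C7-N3 at 1.56 Å (bond order 0.86).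

The next thing to look at is the same bond at the top of the profile, together with its position on the path. According to the calculation, the transition state lies at 80% of the stretch of the path in which the bonds change, and judged by how far the bond changes have come, the transition state is late. The bridgehead bond can be read at this very place: at 80% of the stretch of the path in which the bonds change the electronic energy at B3LYP-D3(BJ)/def2-SVP in the gas phase is 21.6 kcal/mol above the minimum at the reactant end of the path, with C7-N3 at 1.87 Å (bond order 0.42). How far along is the point at which this bond has lost its share of bonding? In the computed bond orders, C7-N3 is half changed at 70% of the stretch of the path in which the bonds change.

There remains the height of the climb. The ring opening has a barrier of 21.6 kcal/mol in electronic energy above the minimum at the reactant end of the path at B3LYP-D3(BJ)/def2-SVP in the gas phase. A single-point energy on the same geometries gives a barrier of 23.9 kcal/mol in electronic energy above the minimum at the reactant end of the path at ωB97M-V/def2-TZVP//B3LYP-D3(BJ)/def2-SVP in the gas phase.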